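Look at what flanks the carbonyl carbon in this reaction: `C[C:9]1=[C:3](C(F)(F)F)[CH2:5][C:4](=[O:6])[CH2:1]1>>C[C:9]([C:3](C(F)(F)F)=[CH2:5])=[CH2:1].[C-:4]#[O+:6]`. The step drawn here, read from left to right, is a cheletropic loss of carbon monoxide from a cyclic ketone to a diene. What do you see on the left? The reactant `C[C:9]1=[C:3](C(F)(F)F)[CH2:5][C:4](=[O:6])[CH2:1]1` is a ketone with a five-membered ring. Its carbonyl carbon C4, double-bonded to O6, has a methylene group on each side, C1 and C5. Next to C1 stands C9, which carries a methyl group; next to C5 stands C3, which carries the trifluoromethyl group. C3 and C9 are the two carbons of the ring's carbon-carbon double bond. And on the right? You find two molecules: the open-chain diene `[CH2:1]=[C:9](C)[C:3](=[CH2:5])C(F)(F)F` and carbon monoxide `[C-:4]#[O+:6]`. Which bonds are gone? C5-C4 breaks and C1-C4 breaks, and C4 is then bonded to O6 alone. Which bonds are new? C5-C3 rises to a double bond, C9-C1 rises to a double bond, and C3-C9 drops to a single bond, so C1 and C5 are the methylene ends of the diene. What has become of C4-O6? The product side draws it as a triple bond, with a formal negative charge on C4 and a formal positive charge on O6. In this class one molecule becomes two; a single level serves throughout, B3LYP-D3(BJ)/def2-SVP in the gas phase, for geometries and harmonic frequencies too; a reaction energy here is the product side's energy less the reactant side's, taken between the separate, relaxed molecules of the two sides. For this step the calculation gives a reaction energy of 32.1 kcal/mol in electronic energy and of 28.7 kcal/mol with zero-point energy: its correction is -3.4 kcal/mol. The correction is a change in zero-point energy, the energy that every vibration keeps even at absolute zero: two molecules made from one have fewer vibrations together than the one had. Across all classes, over 8,144 computed steps in which one molecule becomes two (none larger than 24 non-hydrogen atoms), the median correction is -3.8 kcal/mol, four in five from -5.0 kcal/mol to -2.4 kcal/mol; without a class to go by, the estimate is the electronic reaction energy less 3.8 kcal/mol, give or take 1.4 kcal/mol. Narrowed to this class (454 counted steps) the median correction is -4.1 kcal/mol and four in five fall between -4.3 kcal/mol and -3.8 kcal/mol; this step lies over that range. The finer rule puts the reaction energy with zero-point energy of a further step of the class at its electronic reaction energy less 4.1 kcal/mol, margin 0.3 kcal/mol (how far that range reaches from its median); the two margins come from how far the corrections scatter; the error of the level itself is in neither. This step by the coarser rule: 28.3 kcal/mol, against 28.7 kcal/mol from the calculation, a gap of 0.4 kcal/mol, inside that rule's margin of 1.4 kcal/mol. With the class known, 32.1 kcal/mol less 4.1 kcal/mol comes to 28.0 kcal/mol, which leaves 0.7 kcal/mol to the computed 28.7 kcal/mol, outside the class's margin of 0.3 kcal/mol; on this step the rule by the count of molecules is the closer of the two. B3LYP-D3(BJ)/def2-SVP puts this step's electronic reaction energy too high: on the same geometries ωB97M-V/def2-TZVP gives +26.4 kcal/mol.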